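As drawn, `C[C@@H:8]1C[C:5](O)=[N:4][C:7]1=O` is a five-membered ring. C8 carries a methyl group and a hydrogen and is bonded to the carbonyl carbon C7 on one side and to a methylene group on the other. That methylene leads to C5, which bears a hydroxyl group and is doubly bonded to N4, and N4 in turn is singly bonded to C7. In the product `C[C@@H:8]1C[C@:5]1(O)[N:4]=[C:7]=O`, C8, the methylene carbon and C5 make up a three-membered ring, while C5 keeps its hydroxyl group and now holds an isocyanate group through N4.

Reading one structure against the other gives the changes. C8-C5 forms and C8-C7 breaks, so C8 passes from the carbonyl carbon to the carbon two positions along. C5-N4 drops to a single bond, and C7-N4 rises to a double bond. At the saddle point the reacting atoms C8, C5, N4 and C7 form a ring of four atoms. The saddle point and the minima on both sides of it were optimised at B3LYP-D3(BJ)/def2-SVP in the gas phase; every other level enters as a single point on those structures.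

Two questions are then open. How high is the barrier for this migration, and by how much does its value differ from level to level? What does the dispersion term contribute to it?

A convention is needed before any energy is quoted: barriers are counted from the minimum at the reactant end of the path; unless something else is named they are given in electronic energy, in the gas phase, at B3LYP-D3(BJ)/def2-SVP.

The shifts come before the barriers. For the dispersion term, at B3LYP-D3(BJ)/def2-SVP, in electronic energy, the D3(BJ) dispersion term moves the barrier, counted from the minimum at the reactant end of the path, by 0.1 kcal/mol, which counts as about the same. For the remaining level, set against B3LYP-D3(BJ)/def2-SVP, ωB97M-V/def2-TZVP//B3LYP-D3(BJ)/def2-SVP raises the barrier, counted from the minimum at the reactant end of the path, by 1.2 kcal/mol, both in electronic energy in the gas phase.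

With the shifts stated, the barriers themselves can be set side by side: keeping the structures of the saddle point and of the minima on both sides as B3LYP-D3(BJ)/def2-SVP gave them, the barrier in electronic energy above the minimum at the reactant end of the path in the gas phase is 72.9 kcal/mol at B3LYP-D3(BJ)/def2-SVP, 73.0 kcal/mol at B3LYP/def2-SVP and 74.1 kcal/mol at ωB97M-V/def2-TZVP.

The reaction energies are treated separately, in the order of levels used above. With the geometry's own level the calculation yields a reaction energy in electronic energy between the minima at the two ends of the path at B3LYP-D3(BJ)/def2-SVP in the gas phase that comes to 29.9 kcal/mol. Leaving out the dispersion term gives a reaction energy in electronic energy between the minima at the two ends of the path at B3LYP/def2-SVP//B3LYP-D3(BJ)/def2-SVP in the gas phase that comes to 29.3 kcal/mol. The third level returns a reaction energy in electronic energy between the minima at the two ends of the path at ωB97M-V/def2-TZVP//B3LYP-D3(BJ)/def2-SVP in the gas phase that comes to 32.3 kcal/mol.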